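If a nitro group takes the place of a dimethylcarbamoyl group on the alkene, what happens to the barrier for closing the ring?

The reaction in full, for the dimethylcarbamoyl case, is `Cl[C:4]([CH:1]=[CH2:8])=[CH2:7].CN(C)C(=O)[CH:6]=[CH2:2]>>CN(C)C(=O)[C@@H:6]1[CH2:8][CH:1]=[C:4](Cl)[CH2:7][CH2:2]1`. The diene is `[CH2:8]=[CH:1][C:4](=[CH2:7])Cl` in both reactions, with its chlorine on C4. Its partner is `[CH2:2]=[CH:6]C(=O)N(C)C` in one and `[CH2:2]=[CH:6][N+](=O)[O-]` in the other. The swap is made on C6, and C6 is no bystander: it is one of the two alkene carbons, and it takes part directly in the bond making. The dimethylcarbamoyl group is joined to C6 through its carbonyl carbon, which carries the nitrogen with its two methyl groups. The nitro group is joined to C6 through its nitrogen, which bears a formal positive charge, with a formal negative charge on one oxygen.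

Reading the product off the drawing, two bonds form, C8-C6 and C7-C2, and a ring of six atoms closes. C1-C4 rises to a double bond, while C8-C1, C4-C7 and C6-C2 each drop to a single bond.

Four things are open. How high is the barrier with each group? Which of the two new bonds has come further at the transition state? What charge sits on C6 there? And where does each reaction end?

Start with the barrier. The level is ωB97M-V/def2-TZVP//B3LYP-D3(BJ)/def2-SVP in the gas phase and the energies are given in electronic energy, unless something else is named; a barrier is counted from the separated molecules. On that footing, going from the dimethylcarbamoyl member to the nitro member lowers the barrier in electronic energy above the separated molecules at ωB97M-V/def2-TZVP//B3LYP-D3(BJ)/def2-SVP in the gas phase by 1.4 kcal/mol, from 16.9 kcal/mol to 15.5 kcal/mol.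

Next, the transition states. By bond order is meant the Wiberg bond order in the IAO basis, by charge the IAO charge, at B3LYP-D3(BJ)/def2-SVP. In the calculation, the transition state is early in both members. C8-C6 is the new bond at the carbon that carries the group, and C7-C2 is the new bond at the other alkene carbon, a methylene end. How do these two compare in each member? C7-C2 is further along than C8-C6 at the transition state of the dimethylcarbamoyl member, and C7-C2 is further along than C8-C6 at the transition state of the nitro member. The two members are about the same in the share of its change in bond order that C8-C6 has made, the share of its change in bond order that C7-C2 has made, the charge on C8, the charge on C7 and the charge on C2, all at the transition state.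

Now C6 itself, the atom that carries the group. The charge on C6 at the transition state of the dimethylcarbamoyl member, -0.21 e, is more negative than that at the transition state of the nitro member, -0.12 e.

The product in each case has the chlorine on a ring double bond at C4 and the varied group on C6. For the whole step, the reaction energy in electronic energy between the separate, relaxed molecules of the two sides at ωB97M-V/def2-TZVP//B3LYP-D3(BJ)/def2-SVP in the gas phase for the dimethylcarbamoyl member, -49.1 kcal/mol, is higher than that for the nitro member, -51.6 kcal/mol.

For the method that supplied the geometries, the barrier in electronic energy above the separated molecules at B3LYP-D3(BJ)/def2-SVP in the gas phase for the dimethylcarbamoyl member, 10.1 kcal/mol, is higher than that for the nitro member, 8.3 kcal/mol. Each member's transition state is the endo one; the exo paths are not compared here.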